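In `CC(C)(C)Oc1ccc(-[c:3]2[n:2][s:4][c:5](=O)[o:7]2)cc1>>CC(C)(C)Oc1ccc([C:3]#[N+:2][S-:4])cc1.O=[C:5]=[O:7]` two bonds have to be broken, C3-O7 and S4-C5, and no new bond has to be made. Both belong to one five-membered ring, which runs from C3 through N2, S4, C5 and O7 and back to C3. As drawn, from left to right, this step is a loss of carbon dioxide from a 1,3,4-oxathiazol-2-one to a nitrile sulfide.

The two broken bonds share no atom. On one side of the ring, C5 and O7 stand between them; on the other side, N2 stands alone between C3 and S4. Cutting the ring at these two places leaves two fragments. One holds C5, O7 and the oxygen that sits outside the ring on C5: this is carbon dioxide, `O=C=O`. The other holds C3, N2 and S4 and keeps everything that hangs on C3: this is the nitrile sulfide `CC(C)(C)Oc1ccc([C:3]#[N+:2][S-:4])cc1`, an open chain in which C3 is joined to N2 and N2 to S4.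

Two bonds stay in place and change as drawn. C5-O7 rises to a double bond, so C5 ends with a double bond to each of its two oxygens. C3-N2 is a ring bond on the left of the arrow and a triple bond on the right. The link between nitrogen and sulfur stays in place throughout. C3 goes from three neighbours to two, and C5 keeps its two oxygens while it parts from S4. O7 ends as a terminal oxygen, and S4 ends as the terminal atom of the chain. The reactant is drawn with no formal charges. The nitrile sulfide carries a formal positive charge on N2 and a formal negative charge on S4, and carbon dioxide carries none.

As for what stands on these atoms, C3 bears a benzene ring, bonded directly. N2, S4 and O7 carry no substituent, and C5 carries only its oxygen outside the ring. No atom of the five-membered ring bears hydrogen. On the benzene ring, para to C3, stands a tert-butoxy group, whose ether oxygen is bonded to a carbon with three methyl groups. The benzene ring and the tert-butoxy group are drawn the same on both sides of the arrow.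

At B3LYP-D3(BJ)/def2-SVP in the gas phase: electronic energies, counted from the minimum at the reactant end of the path; a bond's progress is the share made of its change in Wiberg bond order between the path's two ends. This step's barrier is 32.9 kcal/mol and its reaction energy +8.5 kcal/mol. The saddle point in numbers: C3-O7 2.07 Å (bond order 0.26) and S4-C5 2.16 Å (bond order 0.55). There the two breaking bonds have come 61% of their way on the mean; in its class, 44 steps computed alike, the median is 62% and eight of ten lie between 61% and 63%: this step lies at the lower edge of that span, within a point of its end. Of these steps the half with a reaction energy of +8.6 kcal/mol or under has its saddle points at a median of 62%, the other half at 62%: within a point of each other: in this class the two halves do not part; this step is of the less uphill half. Three classes computed alike, in the order of their median reaction energies, each with that median and with the median of how far the bonds have come at its saddle points: 166 steps of the kind an intramolecular Diels-Alder reaction: -36.3 kcal/mol, 35%; 657 steps of the kind a 1,3-dipolar cycloaddition of a diazo compound to an alkene: -23.3 kcal/mol, 34%; this step's own class, 44 steps: +8.6 kcal/mol, 62%. Over the steps of this step's class the bond in C3-O7's place is the further along at the saddle point in 100 of every 100, the one in S4-C5's place in 0; in 0 the two are level or no call can be made; in this step C3-O7 is the further along. On a next step of this step's class allow for one point to either side of the class's median: eight of ten or more of its steps lie within that. B3LYP-D3(BJ)/def2-SVP puts this step's barrier too low: on the same geometries ωB97M-V/def2-TZVP gives 39.9 kcal/mol. ωB97M-V/def2-TZVP also gives this step a reaction energy of +17.0 kcal/mol, though it may overshoot there. At ωB97M-V/def2-TZVP the median reaction energy for this step's class would be about +18 kcal/mol in place of +8.6 kcal/mol. At ωB97M-V/def2-TZVP the median reaction energy for the 1,3-dipolar cycloaddition of a diazo compound to an alkene would be about -31 kcal/mol in place of -23.3 kcal/mol.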